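Start with the groups on and next to the reacting atoms in `C[C@H](C(F)F)[CH:7]=[O+:6][BH3-:1]>>C[C@H](C(F)F)[CH2:7][O:6][BH2:1]`. The step drawn here, read from left to right, is a hydride shift from boron to carbon in the Lewis adduct of a borane and a carbonyl compound. What sits at C7? You find one hydrogen, the double bond to O6, and a stereocentre carrying a methyl group, a difluoromethyl group and its own hydrogen. And at the other end? O6 carries a formal positive charge and is bonded to B1, which bears a formal negative charge and three hydrogens, H1 among them. Which bonds change? B1-H1 breaks, H1-C7 forms, and C7-O6 drops to a single bond. What do you have on the right? C7 is now a methylene carbon between the stereocentre and O6, B1 bears two hydrogens, and neither formal charge remains. The level is B3LYP-D3(BJ)/def2-SVP throughout, and the kind of energy is electronic; every barrier is taken from the reactant at its lowest located minimum; every structure stays as optimised in the gas phase; a solvent model changes the energy alone. This step's barrier stands at 19.3 kcal/mol in a conductor-like polarizable continuum model of acetonitrile and at 19.8 kcal/mol in the SMD (solvation model based on density) continuum model of acetonitrile: a change of +0.5 kcal/mol. Across the 257 steps counted in this class, this change of model moves the barrier by +0.6 kcal/mol in the median; +0.3 kcal/mol to +0.8 kcal/mol covers eight of ten steps; this step is one of the counted; it lies within that span. Should a further step of the class come up, to get the barrier in the SMD model of acetonitrile, add 0.6 kcal/mol to the one in the conductor-like model of acetonitrile; the margin on that is 0.3 kcal/mol, the span's greatest distance from the median; that margin is on the change of model alone. Taking this step as the case, 19.3 kcal/mol plus 0.6 kcal/mol is 19.9 kcal/mol; the barrier computed in the SMD model of acetonitrile is 19.8 kcal/mol, a distance of 0.1 kcal/mol, inside the margin; without the 0.6 kcal/mol of the rule the gap is 0.5 kcal/mol.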